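Faced with the two structures, the forecaster thought of one acyl group walking between two oxygens across a three-carbon bridge. The step as drawn, with labels on the reacting atoms, is `CC(C)(C)[C:9](/[CH:6]=[CH:2]\[O:8][C:5](C)=O)=[O:4]>>CC(C)(C)/[C:9](=[CH:6]/[CH:2]=[O:8])[O:4][C:5](C)=O`. As drawn, from left to right, this step is a 1,5-shift of an acyl group between the two oxygens of an enol ester of a 1,3-dicarbonyl compound.

The drawing can be read atom by atom. On the left, the acetyl carbon C5 is bonded to O8, and O8 stands on C2. C2 is doubly bonded to C6, C6 is joined to C9, and C9 bears the tert-butyl group and the ketone oxygen O4. The two oxygen-bearing arms are drawn on the same side of the alkene. On the right, C5 is bonded to O4, O4 stands on C9, C9 is doubly bonded to C6, and C2 carries O8 as an aldehyde oxygen. O4-C5 forms and O8-C5 breaks. Along the chain, C9-C6 rises to a double bond and C2-O8 rises to a double bond, while O4-C9 drops to a single bond and C6-C2 drops to a single bond. The tert-butyl group stands on the list of changing bonds nowhere, and the methyl group and carbonyl oxygen of the acetyl group are absent from it as well.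

The forecaster pictured O4 attacking C5 while O8 released it. It reasoned that the incoming partner was only a neutral carbonyl oxygen, a weak donor. It reasoned that the ester carbon-oxygen bond would be strong and costly to break. The forecaster judged that little reorganisation would be needed, since the two oxygens stood on the same side of the alkene. The weak partner was thought to outweigh this advantage in the barrier. The forecaster reasoned that giving up the ketone for an aldehyde would leave the two ends of the step close in energy. From this it inferred a transition state near the middle of the path. The forecaster expected the bond to O4 and the bond to O8 to be of similar length at that point, with the forming one marginally shorter.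

The optimised structures can now be taken point by point, and the geometry at the acetyl carbon comes up for inspection ahead of any energy. The breaking bond starts from O8-C5 measuring 1.39 Å at the reactant end of the path. The optimised structure then has O8-C5 measuring 1.76 Å at the transition state. The forecast of 1.96 Å for O8-C5 was 0.20 Å too long. The incoming oxygen is the other partner, and the calculation places O4-C5 measuring 1.76 Å. The forecast of 1.92 Å for O4-C5 was 0.16 Å too long. O4-C5 at the transition state, 1.76 Å, and O8-C5, 1.76 Å, are about the same. The new bond ends up as O4-C5 measuring 1.39 Å at the product end of the path.

Lengths are one measure of the shift, and electron counts are another. Bond orders are Wiberg bond orders in the IAO basis and charges are IAO charges, at B3LYP-D3(BJ)/def2-SVP. The two bonds at C5 carry a bond order of 0.45 for O4-C5 at the transition state and a bond order of 0.46 for O8-C5. The carbon-carbon pair of the chain shows a bond order of 1.34 for C9-C6 and a bond order of 1.39 for C6-C2. The carbon-oxygen pair of the chain shows a bond order of 1.44 for C2-O8 and a bond order of 1.41 for O4-C9. O4-C5 stands at 46% of its change in bond order, and O8-C5 stands at 52% of its change in bond order. The two forming and breaking bonds have made 49% of their change in bond order on average, with a synchronicity of 0.94 at the transition state. The blind forecast that the transition state would be central holds: this is a central transition state. The path has a single stage.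

The charges on the three atoms of the transfer can be read in pairs. C5 carries a charge of 0.55 e on C5 at the reactant end of the path and a charge of 0.55 e on C5 at the transition state. O4 has a charge of -0.43 e on O4 at the reactant end of the path and a charge of -0.40 e on O4 at the transition state. O8 has a charge of -0.32 e on O8 at the reactant end of the path and a charge of -0.38 e on O8 at the transition state.

The energies remain. Barriers are counted from the minimum at the reactant end of the path; unless something else is named they are given in free energy (low modes after Grimme, 1 M), in the gas phase, at M06-2X/def2-TZVP//B3LYP-D3(BJ)/def2-SVP. For the step as drawn, the calculation gives a 0.3 kcal/mol reaction energy in free energy (low modes after Grimme, 1 M) between the minima at the two ends of the path at M06-2X/def2-TZVP//B3LYP-D3(BJ)/def2-SVP in the gas phase. The climb from left to right comes out as a barrier in free energy (low modes after Grimme, 1 M) above the minimum at the reactant end of the path at M06-2X/def2-TZVP//B3LYP-D3(BJ)/def2-SVP in the gas phase that comes to 17.8 kcal/mol. The blind forecast of 26.0 kcal/mol for the barrier in free energy (low modes after Grimme, 1 M) above the minimum at the reactant end of the path at M06-2X/def2-TZVP//B3LYP-D3(BJ)/def2-SVP in the gas phase was 8.2 kcal/mol too high.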